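The bonds that have to change in `C[S@:8](=[O:6])[S:1][CH:9](c1ccncc1)c1ccncc1>>C[S:8][OH:6].c1cc([C:9](c2ccncc2)=[S:1])ccn1` are these: H9-O6 forms, while H9-C9 and S1-S8 break. C9-S1 rises to a double bond, and S8-O6 drops to a single bond. What must be known about the atoms? H9 sits on C9, O6 sits on S8, and S1 links C9 to S8. The chain from O6 through S8, S1 and C9 to H9 closes a ring of five atoms at the transition state. The right side then holds `CSO` and `S=C(c1ccncc1)c1ccncc1`.

The step drawn here, read from left to right, is a syn elimination of a thiosulfinate over five centres, giving a thiocarbonyl compound and a sulfenic acid.

A sceptic asks what one saddle point is worth before trusting any figure for it. How high does it stand? In which kind of energy is that height taken, and from which minimum is it measured? Does the figure stay put when the kind of energy changes?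

A height needs a convention first. What follows is electronic energy at ωB97M-V/def2-TZVP on geometries from B3LYP-D3(BJ)/def2-SVP in the gas phase wherever nothing else is named, with each barrier counted from the reactant at its lowest located minimum. On that footing the saddle point stands at a 23.2 kcal/mol barrier in electronic energy above the reactant at its lowest located minimum at ωB97M-V/def2-TZVP//B3LYP-D3(BJ)/def2-SVP in the gas phase.

What happens once the vibrations enter? With zero-point energy in the picture, the calculation has a 19.5 kcal/mol barrier in electronic energy with zero-point energy above the reactant at its lowest located minimum at ωB97M-V/def2-TZVP//B3LYP-D3(BJ)/def2-SVP in the gas phase. The next kind to ask about is enthalpy, and there the step shows a 19.4 kcal/mol barrier in enthalpy above the reactant at its lowest located minimum at ωB97M-V/def2-TZVP//B3LYP-D3(BJ)/def2-SVP in the gas phase. Free energy comes next, and its harmonic form brings a 19.2 kcal/mol barrier in free energy (harmonic, 1 atm) above the reactant at its lowest located minimum at ωB97M-V/def2-TZVP//B3LYP-D3(BJ)/def2-SVP in the gas phase.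

That harmonic form is itself a choice. The treatment of low modes after Grimme gives each vibration an entropy between that of a harmonic oscillator and that of a free rotor, closer to the rotor the softer the vibration, while zero-point energy and enthalpy stay harmonic. With that treatment the step shows a 19.4 kcal/mol barrier in free energy (low modes after Grimme, 1 atm) above the reactant at its lowest located minimum at ωB97M-V/def2-TZVP//B3LYP-D3(BJ)/def2-SVP in the gas phase.

Does the standard state matter as well? On the molar reference the harmonic form gives a 19.2 kcal/mol barrier in free energy (harmonic, 1 M) above the reactant at its lowest located minimum at ωB97M-V/def2-TZVP//B3LYP-D3(BJ)/def2-SVP in the gas phase. The low-mode treatment on that same reference gives a 19.4 kcal/mol barrier in free energy (low modes after Grimme, 1 M) above the reactant at its lowest located minimum at ωB97M-V/def2-TZVP//B3LYP-D3(BJ)/def2-SVP in the gas phase.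

One question remains about the zero. Every figure so far starts from the reactant at its lowest located minimum. The end of the path offers a starting point of its own, and from there the saddle point stands at a 23.3 kcal/mol barrier in electronic energy above the minimum at the reactant end of the path at ωB97M-V/def2-TZVP//B3LYP-D3(BJ)/def2-SVP in the gas phase.

Where does the step lead? The path ends with a 13.1 kcal/mol reaction energy in electronic energy between the minima at the two ends of the path at ωB97M-V/def2-TZVP//B3LYP-D3(BJ)/def2-SVP in the gas phase. The calculation also has a 0.8 kcal/mol reaction energy in electronic energy between the minima at the two ends of the path at B3LYP-D3(BJ)/def2-SVP in the gas phase.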